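The reaction as drawn, `O=[N+]([O-])c1cccc(/[N:3]=[CH:5]/[O:4][c:7]2ccccc2)c1>>O=[N+]([O-])c1cccc([N:3]([CH:5]=[O:4])[c:7]2ccccc2)c1`, has a benzene ring at each end of a chain of three atoms, N3, C5 and O4. On N3 sits a phenyl ring that carries a nitro group meta to N3: one ring carbon lies between the carbon bonded to N3 and the carbon bearing the nitro group. N3 has no further substituent, and a double bond joins it to C5. The central carbon C5 bears one hydrogen and a single bond to O4, which makes the reactant an imidate. At the other end, O4 is bonded to C7, a carbon of an unsubstituted phenyl ring, with hydrogen on both ring positions next to C7. The reacting carbon C7 changes its partner: C7-O4 breaks and C7-N3 forms, and the phenyl ring passes from O4 to N3. Within the chain the double bond changes place: C5-N3 drops to a single bond, and O4-C5 rises to a double bond. The product is a formamide, in which N3 now bears two aromatic rings and C5 through three single bonds, and O4 is now a carbonyl oxygen bonded to C5 alone.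

Of this reaction's class 54 reactions are computed by us and summarised on a card (the numbers of one class's reactions, counted together); each is, as drawn, a Chapman rearrangement; they all start from an imidate with an aromatic ring on its oxygen and a carbon group on its nitrogen. At ωB97M-V/def2-TZVP//B3LYP-D3(BJ)/def2-SVP in the gas phase, all energies are electronic; a barrier counts from the minimum at the reactant end of the path. Eight of ten barriers of the card lie between 39.5 kcal/mol and 46.8 kcal/mol; the median is 44.4 kcal/mol. Tried on its own members, each left out in turn, the median of the others misses the calculated barrier by 2.8 kcal/mol on the mean; 39% of these estimates lie within two kcal/mol. For this reaction the estimate, the median of the other members, is 44.3 kcal/mol. For this reaction the calculation gives a barrier of 46.9 kcal/mol. Of the card's barriers eight in ten fill a range, and this one lies at its upper edge, within 0.1 kcal/mol of that end. The estimate stands 2.6 kcal/mol too low, which is about as large as the 2.8 kcal/mol that the card errs by on the mean. At the saddle point, in eight of ten of the card's reactions C7-N3 measures between 1.80 Å and 1.93 Å; the card's estimate is 1.89 Å, the calculated length 1.93 Å; in eight of ten of the card's reactions C7-O4 measures between 1.68 Å and 1.82 Å; the card's estimate is 1.77 Å, the calculated length 1.82 Å.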